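Student: How does this chain turn into a ring, and what does the calculation say about the climb on the way?

Tutor: Let us read the drawing atom by atom: `C/[CH:4]=[CH:5]/[N-:2][N+:7]#[C:1]CC#N>>C[C@H:4]1[CH:5]=[N:2][N:7]=[C:1]1CC#N`. C4 carries the methyl group and one hydrogen, and a double bond joins it to C5. C5 has one hydrogen and a single bond to N2. N2 bears the negative charge and is bonded to N7, which bears the positive charge. N7 is triply bonded to C1, and C1 carries a methylene group that holds the cyano group.

As drawn, from left to right, this step is a 1,5-electrocyclisation of an N-vinyl nitrile imine.

The product holds a five-membered ring. Walk along the chain from C4 through C5, N2 and N7 to C1, and the new bond C1-C4 closes that ring. The methyl group stays on C4, and the methylene group with its cyano group stays on C1, both outside the ring. In the same step N2-C5 rises to a double bond and C5-C4 drops to a single bond. C1-N7 is drawn triple on the left and double on the right. N2-N7 is drawn single on both sides. The product carries no formal charges on N2 and N7.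

Those are the drawn facts; the rest belongs to the calculation. To put numbers on the path, note that the level is B3LYP-D3(BJ)/def2-SVP in the gas phase, the energies are given in electronic energy and a barrier is counted from the minimum at the reactant end of the path, unless something else is named. Charges are IAO charges and bond orders are Wiberg bond orders in the IAO basis.

Take C1 and C4, the two carbons that end up bonded. At 2% of the stretch of the path in which the bonds change, the electronic energy at B3LYP-D3(BJ)/def2-SVP in the gas phase is 13.6 kcal/mol above the minimum at the reactant end of the path, with C1-C4 at 2.70 Å (bond order 0.14).

Where does the transition state lie? The transition state is reached at 29% of the stretch of the path in which the bonds change.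

How high does the path stand there? The climb comes out as a 17.0 kcal/mol barrier at B3LYP-D3(BJ)/def2-SVP in the gas phase, in electronic energy, above the minimum at the reactant end of the path. Beside it stands a 13.0 kcal/mol barrier at ωB97M-V/def2-TZVP//B3LYP-D3(BJ)/def2-SVP in the gas phase, in electronic energy, above the minimum at the reactant end of the path.

Is this transition state early or late? Early or late is judged here by the bond order: the forming bond has come 25% of its way at the transition state (early under 40%, late over 60%), which makes it early; the place on the way, in per cent of the stretch, is a second measure. The path has a single stage.

Where does C1-C4 reach the midpoint of its change? C1-C4 reaches half of its change at 49% of the stretch of the path in which the bonds change.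

Stay with C1-C4 and go on along the path. At 96% of the stretch of the path in which the bonds change, the electronic energy at B3LYP-D3(BJ)/def2-SVP in the gas phase is 14.8 kcal/mol below the minimum at the reactant end of the path, with C1-C4 at 1.67 Å (bond order 0.93). From the point at 96% of that stretch the energy has 24.6 kcal/mol yet to fall to the minimum at the product end of the path. For the step as a whole, the calculation finds a reaction energy of -39.4 kcal/mol at B3LYP-D3(BJ)/def2-SVP in the gas phase, in electronic energy, between the minima at the two ends of the path. B3LYP-D3(BJ)/def2-SVP puts this step's reaction energy too high: on the same geometries ωB97M-V/def2-TZVP gives -52.3 kcal/mol.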